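I start with the drawing: `C1C[N+:4]([O-:9])=[CH:7]C1.CC(C)OC[C:2]#[CH:6]>>CC(C)OC[C:2]1=[CH:6][C@@H:7]2CCC[N:4]2[O:9]1`. On the left stands a five-membered ring. N4 carries a formal plus charge. O9 is bonded to N4 and carries a formal minus charge. C7 is double-bonded to N4 and bears one hydrogen. Three methylene groups complete the ring between N4 and C7.

The other partner is a terminal alkyne. C6 and C2 are joined by a triple bond. C6 bears one hydrogen. C2 bears a methylene group, and that methylene carries an oxygen with an isopropyl group on it.

As drawn, from left to right, this step is a 1,3-dipolar cycloaddition of a nitrone to an alkyne.

Now the bookkeeping. Two new bonds form: C7-C6 and O9-C2. So the terminal carbon C6 ends up on C7, and C2, the carbon with the side chain, ends up on O9. C7-N4 drops to a single bond. C6-C2 is drawn as a double bond in the product, and C6 keeps its hydrogen. N4 and O9 carry no formal charge there. The product as drawn holds two fused five-membered rings. C7 is now a stereocentre, with its hydrogen drawn on one definite side.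

That settles the drawing. From here on I need the calculation. Energies are given in electronic energy at B3LYP-D3(BJ)/def2-SVP in the gas phase and a barrier is counted from the complex of the two partners, unless something else is named. Also, by bond order is meant the Wiberg bond order in the IAO basis.

I take the atom pairs C7 with C6 and O9 with C2. In the calculation, the point at 24% of the stretch of the path in which the bonds change has an electronic energy at B3LYP-D3(BJ)/def2-SVP in the gas phase of 10.6 kcal/mol above the complex of the two partners, with 2.37 Å for C7-C6 (bond order 0.17), 2.31 Å for O9-C2 (0.14).

Next I want the saddle point. How high is it? The calculation finds a barrier that comes to 13.2 kcal/mol above the complex of the two partners, in electronic energy at B3LYP-D3(BJ)/def2-SVP in the gas phase. Beside it stands a barrier that comes to 16.0 kcal/mol above the complex of the two partners, in electronic energy at ωB97M-V/def2-TZVP//B3LYP-D3(BJ)/def2-SVP in the gas phase.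

Where does the transition state lie? 41% of the stretch of the path in which the bonds change lies before the transition state.

How far have the forming bonds come at the transition state? Early or late is judged here by the bond orders: on average the two forming bonds have come 31% of their way at the transition state (early under 40%, late over 60%), which makes it early; the place on the way, in per cent of the stretch, is a second measure.

I note the shape of the whole profile as well. The path has a single stage.

Back to C7-C6 and O9-C2. By the calculation, the point at 99% of the stretch of the path in which the bonds change has an electronic energy at B3LYP-D3(BJ)/def2-SVP in the gas phase of 29.8 kcal/mol below the complex of the two partners, with 1.57 Å for C7-C6 (bond order 0.97), 1.45 Å for O9-C2 (0.97). The point at 99% of that stretch is not the path's end: its energy stands 13.6 kcal/mol above the minimum at the product end of the path. For the whole step I have a -43.4 kcal/mol reaction energy between the minima at the two ends of the path, in electronic energy at B3LYP-D3(BJ)/def2-SVP in the gas phase.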